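In `CO[C:8](=[CH2:5])[CH2:3][N+:2](C)(C)[CH-:4][C:9](=O)OC>>CO[C:8]([CH2:5][C@H:4]([N:2](C)C)[C:9](=O)OC)=[CH2:3]`, the nitrogen N2 of the reactant carries a formal positive charge and two methyl groups, and the neighbouring carbon C4 carries a formal negative charge, one hydrogen and the methyl ester group, whose carbonyl carbon is C9. The step drawn here, read from left to right, is a [2,3]-sigmatropic rearrangement of an allylic sulfonium or ammonium ylide. N2 is also bonded to C3, a methylene carbon whose other neighbour is C8. C8 bears a methoxy group and is double-bonded to the terminal methylene carbon C5. The reacting atoms make up a chain of five, C4, N2, C3, C8 and C5, and its two end carbons are the pair that becomes bonded. The C3-N2 bond breaks, and the C5-C4 bond forms in the same step. C8-C3 rises to a double bond, and C5-C8 drops to a single bond. The product has no formal charges: N2 is a neutral dimethylamino nitrogen, and C4, a stereocentre drawn in one configuration, is bonded to C5. C5 is a methylene link to C8, and C3 is the new terminal methylene carbon. B3LYP-D3(BJ)/def2-SVP, gas phase, for energies, geometries and harmonic frequencies alike; in this class one molecule passes through the saddle point, and both barriers count from the reactant at its lowest located minimum. The zero-point energy is the vibrational energy left at absolute zero; the saddle point's share less the starting point's is added to the electronic barrier. A barrier of 6.5 kcal/mol with zero-point energy stands beside this step's electronic barrier of 8.1 kcal/mol: the correction is -1.6 kcal/mol. Four in five corrections among 67 counted steps of this class fall between -1.5 kcal/mol and -0.6 kcal/mol; the median is -0.9 kcal/mol; the step told here lies under that range. On a further step of the class take 0.9 kcal/mol off the electronic barrier and keep a margin of 0.6 kcal/mol: that held in at least four of five counted steps. Tried on this step: 8.1 kcal/mol with 0.9 kcal/mol taken off comes to 7.2 kcal/mol; the calculation gives 6.5 kcal/mol: 0.7 kcal/mol off, outside the margin. On the same geometries the more reliable ωB97M-V/def2-TZVP gives this step an electronic barrier of 16.6 kcal/mol.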